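`C[C:1](=[O:6])[CH:4]=[C:9]=[O:7].COC[C:2]#[CH:3]>>COC[c:2]1[c:9](=[O:7])[cH:4][c:1](C)[o:6][cH:3]1`

`C[C:1](=[O:6])[CH:4]=[C:9]=[O:7].Brc1ccc([C:2]#[CH:3])cc1>>C[c:1]1[o:6][cH:3][c:2](-c2ccc(Br)cc2)[c:9](=[O:7])[cH:4]1`

One class holds both reactions shown: taken from left to right as drawn, either one is a [4+2] cycloaddition of an alpha-oxoketene with an alkyne to a 4H-pyran-4-one.

A single group separates the two reactions: the methoxymethyl member has a methoxymethyl group on C2, and the 4-bromophenyl member has a 4-bromophenyl group on that atom. On the left-hand side of each reaction stand two molecules. One is the alpha-oxoketene, common to both members: C1 carries the ketone oxygen O6 and is joined to C4, and C4 is joined to the ketene carbon C9, which carries O7. The other is a terminal alkyne, with C3 as the end bearing hydrogen and C2 as the carbon bearing the varied group. On the right-hand side of each stands one molecule, a six-membered ring of O6, C1, C4, C9, C2 and C3, with O7 as the carbonyl oxygen on C9. Two bonds form in both reactions, O6-C3 and C9-C2, and these close the ring. As drawn, no bond breaks. O6-C1 drops to a single bond, C4-C9 drops to a single bond, C1-C4 rises to a double bond, and C3-C2 drops from a triple to a double bond. On the left-hand side the varied group sits on C2, an alkyne carbon whose bonds change; on the right-hand side it sits on that atom as a ring carbon, next to C9 and C3. In the methoxymethyl member a methylene carbon joins the group to C2, and the ether oxygen stands on that methylene carbon; in the 4-bromophenyl member a ring carbon joins the group to C2, and the bromine stands on the para carbon of that ring.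

Neither the kind of energy nor the medium changes: each number is an electronic reaction energy in the gas phase; reactants and products keep the structures optimised at B3LYP-D3(BJ)/def2-SVP, at whichever level their energy is computed; lower means further towards the negative; at 1.0 kcal/mol or less apart, two reaction energies are too close to call; either member's reaction energy is a difference between the separate, relaxed molecules of the two sides: right-hand side less left-hand side.

At M06-2X/def2-TZVP the methoxymethyl member shows a reaction energy of -60.2 kcal/mol, the 4-bromophenyl member one of -55.6 kcal/mol; the two differ by 4.6 kcal/mol, with the methoxymethyl member the lower.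

The methoxymethyl member's reaction energy at ωB97M-V/def2-TZVP amounts to -59.8 kcal/mol, the 4-bromophenyl member's to -55.6 kcal/mol: the methoxymethyl member is lower in reaction energy by 4.2 kcal/mol.

The difference, the 4-bromophenyl member's reaction energy less the methoxymethyl member's, is itself a reaction energy: that of a formal exchange, the 4-bromophenyl member's reaction run forwards and the methoxymethyl member's run backwards.

The methoxymethyl member's reaction energy shifts by +0.4 kcal/mol between M06-2X/def2-TZVP and ωB97M-V/def2-TZVP; the 4-bromophenyl member's shifts by 0.0 kcal/mol; that takes the difference from +4.6 kcal/mol to +4.2 kcal/mol: a change of 0.4 kcal/mol.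

From 229 reactions of this class 333 pairs were formed and counted: 0.3 kcal/mol is the median size of a difference's change, 0.5 kcal/mol that of a reaction energy's shift; in eight pairs out of ten the change is 0.6 kcal/mol or less; 214 pairs can be ranked at M06-2X/def2-TZVP, and at ωB97M-V/def2-TZVP the ranking is unchanged in 202, reversed in none and lost, as too close, in 12; this pair is part of that count.

For one more pair from the class, carry the difference at M06-2X/def2-TZVP over unchanged; eight times out of ten the difference at ωB97M-V/def2-TZVP lies within 0.6 kcal/mol of that; of the 214 ranked pairs the ranking survives in 202; single reaction energies are shifted more, but less than twice as much: 0.5 kcal/mol against 0.3 kcal/mol in the median; whether either level is right in itself, these counts do not say.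

The rule, applied to this pair, misses by 0.4 kcal/mol, within the 0.6 kcal/mol allowed; and the methoxymethyl member keeps the lower reaction energy from M06-2X/def2-TZVP to ωB97M-V/def2-TZVP.

How often such an estimate holds was counted on some computed cases of the class; for further cases it may hold less often.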